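`[O-:1][c:8]1c(cc(cc1CCC)C(N1CC=CC1)=O)C(F)(F)F.[CH3:9][Cl:5]`

Look at the drawing and begin with O1. O1 carries the formal negative charge and sits on the ring carbon C8. The two ring positions next to C8 hold a propyl group and a trifluoromethyl group, and the position across the ring from C8 holds the amide carbonyl. And the other partner? C9 is a methyl carbon that bears Cl5.

Here is the step as drawn: `[O-:1][c:8]1c(cc(cc1CCC)C(N1CC=CC1)=O)C(F)(F)F.[CH3:9][Cl:5]>>c1(cc([c:8](c(CCC)c1)[O:1][CH3:9])C(F)(F)F)C(N1CC=CC1)=O.[Cl-:5]`. Which bonds have to change? O1-C9 forms and C9-Cl5 breaks.

What happens here is an SN2 attack on an alkyl halide by an aryloxide.

What did a forecaster make of this, working from the structures alone? The forecaster reasoned that this oxide would be a weak nucleophile for an anion. It reasoned that the ring would spread the charge and that the trifluoromethyl group and the amide carbonyl would pull further density away. The forecaster expected a barrier close to that of a chloride exchange or somewhat above it. The forecaster expected C9-Cl5 to be stretched beyond its normal length but short of its value in a symmetric chloride exchange. The forecaster expected O1-C9 to be long there as well.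

So what do you find at the transition state? Take the two outer pictures for scale. The reactant side has C9-Cl5 of length 1.80 Å at the path's reactant end, and the product side has O1-C9 at 1.44 Å at the end of the path. The saddle point shows an O1-C9 distance of 1.88 Å and C9-Cl5 at 2.38 Å at the saddle point, with O1-C9-Cl5 at 178° at the transition state.

For the forming bond, the blind forecast of 1.99 Å for O1-C9 at the saddle turned out 0.11 Å too long. The guess of 2.20 Å for C9-Cl5 lay 0.18 Å too short.

Now look at the bonding itself. The charges and the Wiberg bond orders come from GFN2-xTB. The saddle point has O1-C9 with a bond order of 0.47 in the transition state, beside C9-Cl5 with a bond order of 0.38. Which partner gives electrons? The substrate has given up charge at the transition state, and the chloromethane has taken up charge at the transition state.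

How high is the step, then?

The origin of the energies and structures is a neural network potential, OrbMol v2.

Barriers count from the partners' complex, in gas-phase electronic energy, save where noted. For this step the calculation arrives at a barrier of 21.2 kcal/mol. The blind guess of 19.0 kcal/mol for the barrier turned out 2.2 kcal/mol too low. The path was traced from a single initial conformer. The potential imitates ωB97M-V/def2-TZVPD.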